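`c1ccc([N-:3][N+:8]#[CH:6])cc1.CN(C)C(=O)[C:2]#[CH:4]`

The question is which atoms of this step's two molecules become bonded, and what each reacting atom carries on each side of the drawing. A phenyl ring sits on N3 of the nitrile imine `c1ccc([N-:3][N+:8]#[CH:6])cc1`, and a dimethylamide group sits on C2 of the alkyne `CN(C)C(=O)[C:2]#[CH:4]`, attached through its carbonyl carbon. C6 and C4 each carry one hydrogen. The reaction as drawn is `c1ccc([N-:3][N+:8]#[CH:6])cc1.CN(C)C(=O)[C:2]#[CH:4]>>CN(C)C(=O)[c:2]1[cH:6][n:8][n:3](-c2ccccc2)[cH:4]1`. As drawn, from left to right, this step is a 1,3-dipolar cycloaddition of a nitrile imine to an alkyne. On the left side, the nitrile imine is an open chain of C6, N8 and N3, with a triple bond C6-N8, a formal positive charge on N8 and a formal negative charge on N3. In the alkyne, a triple bond joins C2 to C4, and C4 is the end of the chain. On the right side stands one neutral molecule, the pyrazole `CN(C)C(=O)[c:2]1[cH:6][n:8][n:3](-c2ccccc2)[cH:4]1`. Two bonds are new. C6-C2 forms between the carbon end of the nitrile imine and the alkyne carbon that bears the dimethylamide group. N3-C4 forms between the nitrogen that bears the phenyl ring and the alkyne carbon that bears only hydrogen. These two bonds close a ring of five atoms, in the sequence N3, N8, C6, C2, C4. No atom pair is parted in the drawing: the two triple bonds of the left side are gone, and their atoms stay bonded as neighbours in the pyrazole ring. The formal charges on N3 and N8 are gone as well.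

Reaction energies are differences between the separate, relaxed molecules of the two sides; the energies are electronic, in the gas phase; one set of geometries, optimised at B3LYP-D3(BJ)/def2-SVP, serves both levels. For this step the calculation gives a reaction energy of -103.2 kcal/mol at B3LYP/def2-SVP and of -109.9 kcal/mol at B3LYP-D3(BJ)/def2-SVP: a shift of -6.7 kcal/mol. Over 384 counted steps of this class, the shift has a median of -7.7 kcal/mol, eight of ten from -9.7 kcal/mol to -5.3 kcal/mol; this step, one of those counted, lies inside that span. For a further step in this class, its reaction energy at B3LYP/def2-SVP less 7.7 kcal/mol stands for the one at B3LYP-D3(BJ)/def2-SVP; 2.4 kcal/mol is the margin, that span's farthest reach from its median; such a margin covers the move from one level to the other and says nothing of the error left at the second. This step by the rule: -103.2 kcal/mol less 7.7 kcal/mol comes to -110.9 kcal/mol; the value computed at B3LYP-D3(BJ)/def2-SVP is -109.9 kcal/mol; the difference, 1.0 kcal/mol, is inside the margin.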